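The step as drawn is `[CH:2]#[N+:7][CH2-:6].CCC[C:4]1=[CH:8]CCC1>>CCC[C@:4]12CCC[C@H:8]1[CH:2]=[N:7][CH2:6]2`. C4 carries the propyl group, and C8 carries one hydrogen. The alkene sits in a five-membered ring. On the other partner, N7 bears the formal plus charge and C6, a methylene end, bears the formal minus charge. C2 carries one hydrogen and is bound to N7. C2-C8 forms, C6-C4 forms, and C8-C4 drops to a single bond. The step drawn here, read from left to right, is a 1,3-dipolar cycloaddition of a nitrile ylide to an alkene.

How high should the barrier be? The forecaster reasoned that nitrile ylides are among the most reactive dipoles. It reasoned that the linear dipole would need to bend only a little, and it expected a small intrinsic barrier against an unactivated alkene. The forecaster expected two features to raise that barrier. The propyl group and the ring carbons on C4 should stand in the way of the approaching C6. The alkyl groups should make the alkene electron rich, and that would be the wrong polarity for a dipole that donates electrons itself.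

And the energy of the whole step? The forecaster expected the step to run downhill. A carbon-nitrogen triple bond and a carbon-carbon pi bond should give way to two carbon-carbon sigma bonds and a carbon-nitrogen double bond. The charge separation of the dipole should disappear, while the quaternary centre at C4 should cost a little.

What does the calculation say about the saddle point? Unless something else is named, barriers are counted from the separated molecules and given in electronic energy, in the gas phase, at ωB97M-V/def2-TZVP//B3LYP-D3(BJ)/def2-SVP. The saddle point stands at a 10.4 kcal/mol barrier above the separated molecules, in electronic energy at ωB97M-V/def2-TZVP//B3LYP-D3(BJ)/def2-SVP in the gas phase. The blind forecast of 9.0 kcal/mol for the barrier in electronic energy above the separated molecules at ωB97M-V/def2-TZVP//B3LYP-D3(BJ)/def2-SVP in the gas phase lies 1.4 kcal/mol under the calculated value and counts as a hit.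

What happens to this number as the kind of energy changes? Zero-point energy comes first, with an 11.7 kcal/mol barrier above the separated molecules, in electronic energy with zero-point energy at ωB97M-V/def2-TZVP//B3LYP-D3(BJ)/def2-SVP in the gas phase. The enthalpy of activation is the enthalpy of the saddle point minus that of the starting molecules, with vibrational and thermal energy counted in and the entropy term left out. The calculation has an 11.1 kcal/mol barrier above the separated molecules, in enthalpy at ωB97M-V/def2-TZVP//B3LYP-D3(BJ)/def2-SVP in the gas phase. The next kind brings a 24.0 kcal/mol barrier above the separated molecules, in free energy (harmonic, 1 atm) at ωB97M-V/def2-TZVP//B3LYP-D3(BJ)/def2-SVP in the gas phase. The treatment of the low modes brings a 24.1 kcal/mol barrier above the separated molecules, in free energy (low modes after Grimme, 1 atm) at ωB97M-V/def2-TZVP//B3LYP-D3(BJ)/def2-SVP in the gas phase. The change of standard state brings a 22.2 kcal/mol barrier above the separated molecules, in free energy (low modes after Grimme, 1 M) at ωB97M-V/def2-TZVP//B3LYP-D3(BJ)/def2-SVP in the gas phase.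

Where does the count start? The two partners also form a complex, the minimum at the reactant end of the path. The climb from there is a 13.7 kcal/mol barrier above the complex of the two partners, in electronic energy at ωB97M-V/def2-TZVP//B3LYP-D3(BJ)/def2-SVP in the gas phase. Counted from the complex of the two partners the barrier in electronic energy at B3LYP-D3(BJ)/def2-SVP in the gas phase is 4.1 kcal/mol higher than counted from the separated molecules. One caution: in a basis of this size each partner borrows the other's basis functions once the two are close, which lowers the complex and the transition state by a few kcal/mol against the separated molecules (basis-set superposition).

Where does the step lead? The path has a reaction energy of -71.6 kcal/mol between the minima at the two ends of the path, in electronic energy at ωB97M-V/def2-TZVP//B3LYP-D3(BJ)/def2-SVP in the gas phase. The smaller basis gives a reaction energy of -64.0 kcal/mol between the minima at the two ends of the path, in electronic energy at B3LYP-D3(BJ)/def2-SVP in the gas phase. The step has a reaction energy of -75.7 kcal/mol between the separate, relaxed molecules of the two sides, in electronic energy at ωB97M-V/def2-TZVP//B3LYP-D3(BJ)/def2-SVP in the gas phase. The blind forecast of -58.0 kcal/mol for the reaction energy in electronic energy between the separate, relaxed molecules of the two sides at ωB97M-V/def2-TZVP//B3LYP-D3(BJ)/def2-SVP in the gas phase lies 17.7 kcal/mol over the calculated value.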